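I read the structures before anything else. The reactant is `C#[C:4][CH2:9][NH:2]C(C)=O`. C9 is a methylene carbon. On one side it carries C4, the inner carbon of a terminal alkyne. On the other side it carries N2, the nitrogen of an acetamide group. H9 is one of the two hydrogens on C9.

Now the products: `[H]/[C-:9]=[NH+:2]/C(C)=O` and `C#[CH:4]`. The second is acetylene. So C9-C4 breaks and the alkyne unit leaves. It takes H9 with it: C9-H9 breaks and C4-H9 forms. What remains on C9 is one hydrogen and N2, drawn with a formal negative charge on C9 and a formal positive charge on N2.

The three reacting atoms C9, C4 and H9 form a ring of three at the saddle point. I have three questions. How long are the three bonds there? Which of them has come further? How does C9-N2 answer the loss of two partners on C9?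

The energies are electronic energies at B3LYP-D3/TZVP in the gas phase, each side as the set optimised it, each molecule on its own: the energies and the saddle point come from the RGD1 data set, which assigned the saddle point to this reaction with a trained classifier and reports no path followed from it at a DFT level. Ours are the bond orders (Wiberg, IAO basis) and the IAO charges, at B3LYP-D3(BJ)/def2-SVP on the set's geometries.

I take the geometry as my opening question. The optimised saddle point has lengths of 1.42 Å for C4-H9 and 1.25 Å for C9-H9 and 2.35 Å for C9-C4 at the transition state. Between the two bonds that hold H9, C9-H9 at the transition state, 1.25 Å, is shorter than C4-H9, 1.42 Å.

Next, the shares of change. On the carbon-carbon bond against the hydrogen shift: C9-C4 is further along than C4-H9 at the transition state. In shares, C9-C4 stands at 60% of its change in bond order at the transition state, and C4-H9 stands at 38% of its change in bond order. For the two bonds to H9, C4-H9 and C9-H9 are about equally far along at the transition state. Over all of them, the three forming and breaking bonds have made 45% of their change in bond order on average at the transition state, and this is a central transition state.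

Then the bond to nitrogen. The calculation finds C9-N2 with a bond order of 1.43 at the transition state.

Now I am ready for the energies. How high is the climb? The computed answer is a barrier of 88.0 kcal/mol above the reactant. How do the two sides compare? Acetylene and its partner stand at a reaction energy that comes to 74.5 kcal/mol. And the way back? That leaves a reverse barrier above the separate products that comes to 13.6 kcal/mol.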